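`Fc1cccc([C@@H:6]2[CH:2]=[CH:3][O:5]2)c1`

The bonds to settle are O5-C6, O5-C3, C2-C6 and C3-C2, in the reaction `Fc1cccc([C@@H:6]2[CH:2]=[CH:3][O:5]2)c1>>Fc1cccc(/[CH:6]=[CH:2]\[CH:3]=[O:5])c1`.

As drawn, from left to right, this step is a four-electron ring opening of a 2H-oxete.

What is the reactant? It holds a four-membered ring of three carbon atoms and one oxygen atom, with one carbon-carbon double bond inside the ring. Read by its labels, the ring runs as follows: C6 is bonded to C2, C2 is double-bonded to C3, C3 is bonded to O5, and O5 is bonded to C6. C6 is the one saturated ring carbon.

What is the product? It is an open chain with no four-membered ring. The aryl group stands on C6, C6 is double-bonded to C2, C2 is singly bonded to C3, and C3 is double-bonded to O5. The chain ends in an aldehyde group, with C3 as its carbon and O5 as its oxygen. The carbon-carbon double bond is drawn cis.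

Which bonds change between these two structures? O5-C6 breaks, and it is the one bond that is lost outright. O5-C3 rises to a double bond. C2-C6 rises to a double bond. C3-C2 drops to a single bond. Each of these last three joins a pair of atoms that is bonded on both sides of the arrow, so the step joins no new pair of atoms. The four bonds lie around the ring of the reactant, and all four of its ring bonds take part.

What do the reacting atoms carry? C6 bears one hydrogen and the aryl group, a phenyl ring with a fluorine atom in the meta position relative to C6. C2 and C3 bear one hydrogen each, and each hydrogen stays on its carbon in the product. O5 bears no substituent on either side. The fluorine stands on the phenyl ring, away from the reacting atoms, and the bond from C6 to the phenyl ring stays in place. C6 is a stereocentre in the reactant, drawn with one configuration, and in the product it is a carbon of the double bond.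

At B3LYP-D3(BJ)/def2-SVP in the gas phase: electronic energies, counted from the minimum at the reactant end of the path; a bond's progress is the share made of its change in Wiberg bond order between the path's two ends. 24.3 kcal/mol is the barrier, -30.4 kcal/mol the reaction energy. The saddle point in numbers: O5-C6 2.07 Å (bond order 0.44). There the breaking bond has come 56% of its way; in its class, 209 steps computed alike, the median is 48% and eight of ten lie between 45% and 57%: this step lies at the upper edge of that span. Of these steps the half with a reaction energy of -27.6 kcal/mol or under has its saddle points at a median of 48%, the other half at 50%: in this class the two halves do not part clearly; this step is of the more downhill half. Three classes computed alike, in the order of their median reaction energies, each with that median and with the median of how far the bonds have come at its saddle points: a 1,3-dipolar cycloaddition of a nitrile imine to an alkene, 273 steps: -56.0 kcal/mol, 23%; this step's class, 209 steps: -27.6 kcal/mol, 48%; a [2+2] cycloreversion of a cyclobutanone to a ketene and an alkene, 32 steps: +22.7 kcal/mol, 52%. On the same geometries the more reliable ωB97M-V/def2-TZVP gives this step a barrier of 29.5 kcal/mol and a reaction energy of -22.2 kcal/mol. At ωB97M-V/def2-TZVP the median reaction energy for this step's class would be about -24 kcal/mol in place of -27.6 kcal/mol.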